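Start with the left side of this equation: `COC(=O)C[C@@:4]1(C(F)(F)F)[CH2:2][C:7](=O)[O:3]1>>COC(=O)C[C:4](C(F)(F)F)=[O:3].O=[C:7]=[CH2:2]`. The ring on that side has four atoms. On C4 you find a trifluoromethyl group and a side chain that ends in a methyl ester, and C4 is bonded to the ring atoms C2 and O3. C2 is a bare methylene, and C7 carries the carbonyl oxygen of the lactone.

What has to change? C2-C4 breaks, and O3-C7 breaks. C4-O3 rises to a double bond. C2-C7 rises to a double bond. The step drawn here, read from left to right, is a [2+2] cycloreversion of a beta-lactone to a ketene and a carbonyl compound.

What would you expect from the structures alone? The forecaster reasoned that opening the four-membered ring would push the fragmentation downhill. It reasoned that the trifluoromethyl ketone and ketene would both be costly products. The forecaster expected the ring opening to repay only part of the cost of breaking two ring bonds, so the step should be uphill overall. The barrier should lie above the reaction energy. The forecaster argued that the trifluoromethyl ketone would make the reverse addition easier, which should temper the forward barrier.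

So how high is the climb? You need a convention to count it: unless something else is named, an energy here is an electronic energy at ωB97M-V/def2-TZVP on geometries from B3LYP-D3(BJ)/def2-SVP in the gas phase, and a barrier is counted from the reactant at its lowest located minimum. The calculation arrives at a barrier in electronic energy above the reactant at its lowest located minimum at ωB97M-V/def2-TZVP//B3LYP-D3(BJ)/def2-SVP in the gas phase that comes to 56.0 kcal/mol. The blind forecast of 48.0 kcal/mol for the barrier in electronic energy above the reactant at its lowest located minimum at ωB97M-V/def2-TZVP//B3LYP-D3(BJ)/def2-SVP in the gas phase lies 8.0 kcal/mol under the calculated value.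

From where else can you count? The path itself offers you a barrier in electronic energy above the minimum at the reactant end of the path at ωB97M-V/def2-TZVP//B3LYP-D3(BJ)/def2-SVP in the gas phase that comes to 56.0 kcal/mol.

What happens when you change the level? Keeping the structures of the saddle point and of the minima on both sides as B3LYP-D3(BJ)/def2-SVP gave them, the barrier in electronic energy above the reactant at its lowest located minimum in the gas phase is 55.3 kcal/mol at B3LYP-D3(BJ)/def2-SVP, 55.9 kcal/mol at B3LYP/6-31G(d), 57.5 kcal/mol at ωB97X-D/def2-TZVP and 56.0 kcal/mol at ωB97M-V/def2-TZVP. Now take the shifts one at a time. Going from B3LYP-D3(BJ)/def2-SVP to B3LYP/6-31G(d)//B3LYP-D3(BJ)/def2-SVP, in electronic energy in the gas phase, moves the barrier, counted from the reactant at its lowest located minimum, by 0.6 kcal/mol, which counts as about the same. Beside that, going from B3LYP-D3(BJ)/def2-SVP to ωB97X-D/def2-TZVP//B3LYP-D3(BJ)/def2-SVP, in electronic energy in the gas phase, raises the barrier, counted from the reactant at its lowest located minimum, by 2.2 kcal/mol.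

Does a continuum move the saddle point? Two settings cover the first solvent: going from the gas phase to a conductor-like polarizable continuum model of acetonitrile at B3LYP-D3(BJ)/def2-SVP, in electronic energy, moves the barrier, counted from the reactant at its lowest located minimum, by 0.6 kcal/mol, which counts as about the same, and going from the gas phase to the SMD (solvation model based on density) continuum model of acetonitrile at B3LYP-D3(BJ)/def2-SVP, in electronic energy, moves the barrier, counted from the reactant at its lowest located minimum, by 0.1 kcal/mol, which counts as about the same. Two more cover the second: going from the gas phase to a conductor-like polarizable continuum model of toluene at B3LYP-D3(BJ)/def2-SVP, in electronic energy, moves the barrier, counted from the reactant at its lowest located minimum, by 0.3 kcal/mol, which counts as about the same, and going from the gas phase to the SMD (solvation model based on density) continuum model of toluene at B3LYP-D3(BJ)/def2-SVP, in electronic energy, moves the barrier, counted from the reactant at its lowest located minimum, by 0.2 kcal/mol, which counts as about the same.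

Where does the step lead? The path closes with a 32.0 kcal/mol reaction energy in electronic energy between the minima at the two ends of the path at ωB97M-V/def2-TZVP//B3LYP-D3(BJ)/def2-SVP in the gas phase. Alongside it stands a 29.7 kcal/mol reaction energy in electronic energy between the minima at the two ends of the path at B3LYP-D3(BJ)/def2-SVP in the gas phase. The two products, once apart, show a 36.0 kcal/mol reaction energy in electronic energy between the separate, relaxed molecules of the two sides at ωB97M-V/def2-TZVP//B3LYP-D3(BJ)/def2-SVP in the gas phase. The blind forecast of 22.0 kcal/mol for the reaction energy in electronic energy between the separate, relaxed molecules of the two sides at ωB97M-V/def2-TZVP//B3LYP-D3(BJ)/def2-SVP in the gas phase lies 14.0 kcal/mol under the calculated value.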